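The question: what are the molecules of this step, and which bonds between its labelled atoms change?

Read from the drawing `C/C(C1CCC1)=[C:9]1\[CH2:6][C:3](=O)[O:7]1>>CC(C1CCC1)=[C:9]=[O:7].O=[C:3]=[CH2:6]`, the carbon doubly bonded to C9 carries a methyl group and a cyclobutyl group, C6 is a methylene group, and C3 carries a carbonyl oxygen. The step drawn here, read from left to right, is a [2+2] cycloreversion of a 4-alkylidene beta-lactone to two ketenes.

The reactant `C/C(=[C:9]1\[CH2:6][C:3](=O)[O:7]1)C1CCC1` holds a ring of four atoms. In that ring, O7 is the ring oxygen, singly bonded to C3 and to C9, and C6 links C3 to C9. The product side holds two molecules. The ketene `CC(=[C:9]=[O:7])C1CCC1` contains C9 and O7: C9 is its central carbon, with one double bond to O7 and one to the carbon that bears the methyl and cyclobutyl groups. The ketene `[CH2:6]=[C:3]=O` contains C6 and C3: C6 is its methylene end and C3 is its central carbon, which bears the oxygen. C6-C9 breaks, and C3-O7 breaks. These are two ring bonds, and no pair of atoms is newly joined. C6-C3 rises to a double bond, and O7-C9 rises to a double bond.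

All energies are electronic energies in the gas phase; the geometries come from B3LYP-D3(BJ)/def2-SVP and stay the same at both levels; reaction energies are differences between the separate, relaxed molecules of the two sides. The reaction energy of this step is 30.4 kcal/mol at B3LYP-D3(BJ)/def2-SVP, 24.2 kcal/mol at B3LYP-D3(BJ)/def2-TZVP: the reaction energy shifts by -6.2 kcal/mol. Within the class, over 54 counted steps, the shift has its median at -6.3 kcal/mol; -7.4 kcal/mol to -6.0 kcal/mol holds eight of ten; among those counted, this step lies inside that span. As to a further step of the class, its reaction energy at B3LYP-D3(BJ)/def2-SVP less 6.3 kcal/mol stands for the one at B3LYP-D3(BJ)/def2-TZVP, usually to within 1.1 kcal/mol, that span's farthest reach from its median; that margin is on the change of level alone. This step by the rule: 30.4 kcal/mol less 6.3 kcal/mol comes to 24.1 kcal/mol, against 24.2 kcal/mol at B3LYP-D3(BJ)/def2-TZVP; 0.1 kcal/mol apart, inside the margin.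

How often such an estimate holds was counted on some computed cases of the class; for further cases it may hold less often.

This step's reaction energy is better taken from ωB97M-V/def2-TZVP, which on the same geometries gives +30.5 kcal/mol.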